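The forecaster thought of a high-energy charge-separated substrate in the gas phase on seeing `C1[C@@H](OCC)OC(C=1CC[C@@]1(C)[C@@H]2C=CC=C([C@]2(C)CC[C@@H]1C)[C@]([NH2+:10]CCC)(OCC(F)(F)F)[O-:9])=O.c1cc[c:4]([nH:8]c1)=[O:7]>>C(CC)[NH:10][C@](OCC(F)(F)F)(C1[C@@]2(CC[C@H](C)[C@]([C@@H]2C=CC=1)(CCC1=C[C@@H](OCC)OC1=O)C)C)[OH:9].[n:8]1cccc[c:4]1[OH:7]`. What happens here is a proton relay via 2-pyridone which converts a zwitterionic tetrahedral adduct into the neutral one. In the substrate one carbon bears both O9 and N10. O9 carries a formal negative charge, and N10 carries a formal positive charge together with H10. The same carbon also bears a trifluoroethoxy group and a carbon of a fused ring system. The pyridone is a six-membered ring with H8 on the ring nitrogen N8 and O7 on the neighbouring carbon C4. H10 is bonded to N10 in the reactants and to O7 in the products; H8 is bonded to N8 in the reactants and to O9 in the products. O9-H8 and H10-O7 form, N10-H10 and N8-H8 break, and O7-C4 drops to a single bond. The products are the neutral adduct, with an uncharged N10 and a hydroxyl oxygen O9, and the hydroxypyridine, with a hydroxyl oxygen O7 and a bare ring nitrogen N8.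

The forecaster reasoned that the geminal ammonium and alkoxide centres should make the substrate a high-energy species. It expected neutralising that adduct to release a great deal of energy, even with what it mistook for the less favourable tautomer of the pyridone to pay for; in the gas phase the hydroxypyridine is in fact slightly the more stable form. The forecaster concluded that the step should be strongly downhill, and that the transition state should be early and the barrier low. The forecaster reasoned that the two proton transfers should be concerted but asynchronous. It reasoned that the alkoxide at O9 should be by far the strongest base present, so it should pull H8 first. That should leave N8-H8 clearly stretched at the saddle point. The forecaster expected H10 to part from N10 only as negative charge built up on O7. N10-H10 should then be stretched less than N8-H8.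

OrbMol v2 (a neural network potential) produced the energies and coordinates. Gas-phase free energy (low modes after Grimme, 1 atm and 298 K) is meant, measured from the path's first minimum; in that minimum the molecules form a single complex. The calculation yields a 2.1 kcal/mol barrier. The blind forecast of 3.0 kcal/mol for the barrier ended up 0.9 kcal/mol too high. The energy balance of the step is a reaction energy of -1.6 kcal/mol between the two end minima, where the products stay together as one complex. At this level, and between these minima, the step is less downhill than the forecaster expected. The start is one located arrangement of the partners, in one conformer, which need not be the lowest.

Now the two bonds that form. The transition state has O9-H8 measuring 1.15 Å in the transition structure and H10-O7 measuring 1.42 Å in the transition structure. The products have O9-H8 of length 1.00 Å at the path's end and H10-O7 measuring 1.00 Å at the product end. The bond orders are of Wiberg's kind, taken from GFN2-xTB. The two forming bonds carry an O9-H8 bond order of 0.51 at the transition state and an H10-O7 bond order of 0.24. The two breaking bonds carry an N10-H10 bond order of 0.64 and an N8-H8 bond order of 0.36. On the pyridone, the carbon-oxygen bond carries an O7-C4 bond order of 1.37.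

The lengths of the two breaking bonds come next. The reactants have N10-H10 measuring 1.05 Å at the start of the path and N8-H8 measuring 1.05 Å at the reactant end. On the substrate side, the transition state shows N10-H10 at 1.13 Å at the saddle point. The forecast of 1.12 Å for N10-H10 was 0.01 Å too short. On the pyridone side stands N8-H8 measuring 1.35 Å in the transition state. The forecast of 1.25 Å for N8-H8 proved 0.10 Å too short. The potential stands in for ωB97M-V with def2-TZVPD. A correction fitted to DFT on related steps lowered the energy of the saddle point by three tenths of a kcal/mol.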